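Start with what hangs on the reacting atoms, read straight off the drawing: `O=[C:1]1[CH2:8]/[C:7](=C\Cc2ccccc2)[O:3]1>>O=[C:1]=[CH2:8].C(Cc1ccccc1)=[C:7]=[O:3]`. As drawn, from left to right, this step is a [2+2] cycloreversion of a 4-alkylidene beta-lactone to two ketenes. The reactant `O=[C:1]1[CH2:8]/[C:7](=C\Cc2ccccc2)[O:3]1` is a four-membered ring of C1, C8, C7 and O3. C1 carries a carbonyl oxygen outside the ring and is bonded to C8 and O3, so C1 and O3 make up the ester link of the lactone. C8 is a bare methylene: two hydrogens, no substituent, flanked by C1 and C7. C7 carries the exocyclic double bond to an unlabelled alkene carbon, which holds one hydrogen and a benzyl group. O3 is the one ring heteroatom, and it bridges the carbonyl carbon C1 and the alkene carbon C7. Two carbons lie between C7 and the phenyl ring, which carries no labels.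

Now the changes. Two ring bonds break, C8-C7 and C1-O3, and these two share no atom. The other two ring bonds stay: C8-C1 rises to a double bond, and O3-C7 rises to a double bond. No bond forms between atoms that were unbonded in the reactant. What is new is a pair of separate molecules, `[CH2:8]=[C:1]=O` and `[O:3]=[C:7]=CCc1ccccc1`, with the four-membered ring gone. C1 now bears two double bonds, to its carbonyl oxygen and to C8, a terminal methylene. C7 bears two double bonds as well, to O3, now a terminal oxygen, and to the alkene carbon with its benzyl group.

Gas phase, electronic energies, barriers from the reactant at its lowest located minimum; the geometries come from B3LYP-D3(BJ)/def2-SVP. From B3LYP-D3(BJ)/def2-SVP to ωB97M-V/def2-TZVP this step's barrier goes from 48.9 kcal/mol to 50.7 kcal/mol: by +1.8 kcal/mol. The 55 steps of its class computed alike show +2.0 kcal/mol in the median for that change, eight of ten between +0.8 kcal/mol and +3.6 kcal/mol: this step lies inside that span. In eight of ten or more of these steps the class's median, added to the barrier at B3LYP-D3(BJ)/def2-SVP, gave the barrier at ωB97M-V/def2-TZVP to within 1.6 kcal/mol: on a next step of the class computed alike allow for that much. This step's own sum, 50.9 kcal/mol, misses its barrier at ωB97M-V/def2-TZVP by 0.2 kcal/mol: within the allowance; without the median added the miss is 1.8 kcal/mol; this step is itself among the 55 steps counted.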